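The forecaster thought at once of a formyl group shifting from one carbon to its neighbour while a small ring closes. Let me set the drawings down before I retell the rest.

The reactant is `[H]/[N:2]=[C:9](/O)[CH2:8][CH:6]=O`. N2 is doubly bonded to C9. C9 carries a hydroxyl group and the methylene carbon C8. C8 carries the formyl carbon C6. The product is `O=[CH:6][C@@:9]1(O)[NH:2][CH2:8]1`. There N2, C9 and C8 make a three-membered ring, and C6 sits on C9. I read off the changes. C9-C6 forms. C8-N2 forms. C8-C6 breaks. The reacting atoms N2, C9, C8 and C6 make a ring of four at the saddle point.

Now the reasoning behind the guesses. The forecaster reasoned that an acyl carbon would be a poor migrating group in a neutral molecule. It thought that no charged centre would drive the shift. The forecaster judged that the hydroxyl group and the nitrogen lone pair would give only limited help. The barrier was therefore expected to be very large. The forecaster argued that the product should be much less stable than the reactant, since amide-type conjugation would be given up and a three-membered ring would have to be paid for. The forecaster concluded that the transition state should come late. Both new bonds were expected to be near their final lengths but noticeably stretched.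

I commit to that and turn to the calculation. Geometry comes before anything else. The saddle point shows 1.61 Å for C9-C6 and 2.05 Å for C8-N2 and 1.59 Å for C8-C6 at the transition state.

How far has each bond changed? One word on definitions: the bond orders are of Wiberg's kind, in the IAO basis and the charges are IAO charges, at B3LYP-D3(BJ)/def2-SVP on the data set's geometries. On the new carbon-carbon bond: C9-C6 has made 74% of its change in bond order at the transition state. On the ring closure: C8-N2 has made 44% of its change in bond order. On the bond that breaks: C8-C6 has made 17% of its change in bond order. Over all of them, on average the three forming and breaking bonds stand at 45% of their change in bond order. The calculation also gives C9-N2 with a bond order of 1.43.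

Now I need energies. The convention: what follows is electronic energy at B3LYP-D3/TZVP in the gas phase wherever nothing else is named, with each barrier counted from the reactant as the data set optimised it on its own. The RGD1 data set gives the energies, at B3LYP-D3/TZVP; ours, on the set's geometries, are the bond orders and charges, at B3LYP-D3(BJ)/def2-SVP; the set assigned the saddle point to this reaction with a trained classifier, and it reports no path followed from it at a DFT level. For the climb the calculation gives a 92.8 kcal/mol barrier in electronic energy at B3LYP-D3/TZVP in the gas phase (above the reactant as the data set optimised it on its own). Between the two sides it gives a 26.9 kcal/mol reaction energy in electronic energy at B3LYP-D3/TZVP in the gas phase (between the molecules of the two sides, each as the data set optimised it on its own). For the way back it gives a 65.9 kcal/mol reverse barrier in electronic energy at B3LYP-D3/TZVP in the gas phase (above the product as the data set optimised it on its own).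

I go through the items one at a time. On the height: the blind forecast of 68.0 kcal/mol for the barrier in electronic energy at B3LYP-D3/TZVP in the gas phase (above the reactant as the data set optimised it on its own) lies 24.8 kcal/mol under the calculated value. On the position of the saddle point: the blind forecast that the transition state would be late does not hold: this is a central transition state. On the new carbon-carbon bond: the blind forecast of 2.05 Å for C9-C6 at the transition state is 0.44 Å longer than the calculated value. On the new carbon-nitrogen bond: the forecast of 1.95 Å for C8-N2 is 0.10 Å shorter than the calculated value and counts as a hit.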